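Groups at the reacting atoms first, from the drawn reaction: `CC[N+:9](=[CH2:2])[O-:4].CCN(C)[C:3]#[N:7]>>CCN(C)[C:3]1=[N:7][CH2:2][N:9](CC)[O:4]1`. As drawn, from left to right, this step is a 1,3-dipolar cycloaddition of a nitrone to a nitrile.

The nitrone `[CH2:2]=[N+:9]([O-:4])CC` has a methylene end, C2, which carries two hydrogens and is double-bonded to N9. N9 holds the formal positive charge and has three neighbours: C2, O4 and an ethyl group. O4 is terminal, bonded to N9 alone, and holds the formal negative charge. The three-atom unit C2, N9, O4 therefore has no carbon substituent on either end; its one ethyl group stands on the middle atom.

The nitrile `CCN(C)[C:3]#[N:7]` brings the two-atom unit C3 and N7, joined by a triple bond. N7 is terminal and bears no substituent. C3 carries an amino nitrogen, and that nitrogen has one ethyl and one methyl group, with no hydrogen on it. This amino nitrogen sits directly next to C3 but stands outside the reacting atoms.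

Now the changes. Two bonds form: C2-N7 joins the methylene end of the nitrone to the terminal nitrogen of the nitrile, and O4-C3 joins the nitrone oxygen to the nitrile carbon. In the same step C2-N9 drops to a single bond. N7-C3 is drawn triple on the left and double on the right. N9-O4 is drawn single on both sides of the arrow.

New in the product `CC[N:9]1[CH2:2][N:7]=[C:3](N(C)CC)[O:4]1` is a five-membered ring of C2, N7, C3, O4 and N9, and the formal charges are gone. C2 is now a methylene group between two nitrogens, N9 is neutral with its ethyl group, and C3 bears O4, the amino group and a double bond to N7.

Both barriers count from the separated molecules, at B3LYP-D3(BJ)/def2-SVP, with geometries and harmonic frequencies of that level, as ideal gases at 298.15 K and 1 atm each; in this class two molecules meet at the saddle point. The Gibbs free energy of activation is the electronic barrier plus the changes in zero-point energy and thermal enthalpy, plus the entropy term, which is minus the temperature times the change in entropy. In electronic energy 5.8 kcal/mol, in free energy 20.8 kcal/mol: this reaction's correction comes to +15.0 kcal/mol. By itself the entropy term is +13.9 kcal/mol: two molecules that moved freely are one unit at the saddle point, and that motion is now vibration. 49 reactions counted for the class: a median correction of +14.1 kcal/mol, four in five between +13.5 kcal/mol and +14.8 kcal/mol; here it lies over that range. For a further reaction of the class: its electronic barrier plus 14.1 kcal/mol, margin 0.7 kcal/mol: enough in at least four of five counted reactions. Here: 19.9 kcal/mol by the sum, 20.8 kcal/mol by the calculation: 0.9 kcal/mol apart, outside the margin.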